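Here is the compound: `c1(ccc(cc1)S(N)(=O)=O)-n1c(/C=C2\C(=O)N[N:5](C2=O)[C@H:2]2[CH2:8][CH2:1][C@H:6]([C@@H:7]([CH2:4]2)[Cl:9])[CH3:3])ccc1`. Both energies and geometries were produced by OrbMol v2, a neural network potential. Start at the primary sulfonamide on the benzene ring and cross that ring to the pyrrole, which it holds through the pyrrole nitrogen. From the carbon beside that nitrogen, a single carbon leads by a double bond into the dione ring, with its two carbonyls and its pair of adjacent nitrogens. One of these, N5, carries the cyclohexane at C2. The ring runs C2-C4-C7-C6-C1-C8, with Cl9 on C7 and the methyl C3 on C6, next door to each other. The motion is a cyclohexane ring leaving its chair. Which way does each of the three substituents point at the start? Where does the ring go, how puckered is it along the way, and what does the trip cost? The chair is the one in which C3 on C6 is equatorial, N5 on C2 is axial and Cl9 on C7 is equatorial. A chair with an axial group need not be the lower of the ring's two chairs. The two minima are a chair and a twist-boat. In the chair the total pucker of the ring is 0.53 Å, at the top 0.59 Å, in the twist-boat 0.77 Å. Gas-phase electronic energy is meant, counted from the starting form. The ring makes a climb of 7.8 kcal/mol to the saddle point. The path started from a single starting conformer. Counted from the start, the final form is 2.5 kcal/mol higher. The potential imitates ωB97M-V with def2-TZVPD. The twist-boat faces 5.3 kcal/mol for the reverse step. Other ways out of this chair, and the other chair, were not computed.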